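`[CH2:2]=[N+:9]=[N-:7].CC/[CH:3]=[CH:4]/[N+](=O)[O-]`

The ring of atoms in which the bonds change has five members at the saddle point of this step, C2, N9, N7, C3 and C4, and they come from the two molecules of the reaction `[CH2:2]=[N+:9]=[N-:7].CC/[CH:3]=[CH:4]/[N+](=O)[O-]>>CC[C@H:3]1[N:7]=[N:9][CH2:2][C@@H:4]1[N+](=O)[O-]`. As drawn, from left to right, this step is a 1,3-dipolar cycloaddition of a diazo compound to an alkene.

The diazo compound is `[CH2:2]=[N+:9]=[N-:7]`, a chain of three heavy atoms: C2, N9 and N7. C2 is a methylene end and carries two hydrogens beside its bond to N9. N9 stands in the middle of the chain with a formal positive charge, and N7 is the terminal nitrogen, with a formal negative charge and N9 as its one neighbour. The alkene is `CC/[CH:3]=[CH:4]/[N+](=O)[O-]`, drawn trans across C3 and C4. C3 carries one hydrogen and an ethyl group. C4 carries one hydrogen and a nitro group, whose nitrogen is bound directly to C4.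

Two bonds form between the partners. C2-C4 forms, joining the methylene end to the carbon that bears the nitro group. N7-C3 forms, joining the terminal nitrogen to the carbon that bears the ethyl group. C2-N9 drops to a single bond, and C4-C3 drops to a single bond. N9-N7 is drawn as a double bond on both sides of the arrow, while the formal charges on N9 and N7 are gone in the drawn product. No connection among the reacting atoms is lost as drawn. The nitro group keeps its own drawn charges, and none of its bonds changes.

The product is `CC[C@H:3]1[N:7]=[N:9][CH2:2][C@@H:4]1[N+](=O)[O-]`, a cyclic azo compound. Its ring runs from C3 through N7, N9, C2 and C4 and back to C3. C2 remains a methylene group, now within the ring. C3 and C4 are neighbouring stereocentres in the product, the one bearing the ethyl group and the other the nitro group, and each keeps its hydrogen.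

Energies are electronic, at B3LYP-D3(BJ)/def2-SVP in the gas phase, counted from the complex of the two partners; how far a bond has come means the share made of its change in Wiberg bond order between the path's two ends. The step has a barrier of 15.6 kcal/mol and a reaction energy of -28.0 kcal/mol. The saddle point in numbers: C2-C4 2.25 Å (bond order 0.33) and N7-C3 2.17 Å (bond order 0.34). There the two forming bonds have come 34% of their way on the mean; in its class, 657 steps computed alike, the median is 34% and eight of ten lie between 27% and 39%: this step lies inside that span. Halved at the median of their reaction energies, -23.3 kcal/mol, these steps show a median of 32% at the saddle points of the more downhill half and of 37% in the other half: in this class the bonds have come less far at the saddle points of the more downhill steps; this step is of the more downhill half. Beside two other classes computed alike, from the most downhill on, each with its median reaction energy and the median of how far the bonds have come at its saddle points: a 1,3-dipolar cycloaddition of an azimine to an alkyne, 158 steps: -51.5 kcal/mol, 30%; this step's class, 657 steps: -23.3 kcal/mol, 34%; a [2+2] cycloreversion of a beta-lactam to an alkene and an isocyanate, 34 steps: +13.8 kcal/mol, 66%. In this step's class the bonds have come within 7 points of the class's median in eight of ten or more of the steps: so much to allow for on a next step of the class; less far the more downhill that next step is. At the more reliable ωB97M-V/def2-TZVP the median reaction energy for this step's class would be about -31 kcal/mol in place of -23.3 kcal/mol.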